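Let us start with what stands on the board: `C=N[CH:5]([OH:3])[O:1][CH2:9][CH3:2]`. C5 carries four different things: the imine nitrogen, a hydrogen, the hydroxyl oxygen O3 with H3 on it, and the ether oxygen O1. O1 leads on to the methylene carbon C9, and C9 bears the methyl carbon C2. Count round from H3 through O3, C5, O1, C9 and C2, and we have the ring of six reacting atoms.

The products are `C=N[CH:5]=[O:3]`, `[CH2:9]=[O:1]` and `[CH4:2]`. To get there, H3 has to change owners: the bond O3-H3 breaks and C2-H3 forms. The ether link C5-O1 breaks and the ethyl backbone C9-C2 breaks. What is left behind is two carbonyl groups: C5-O3 rises to a double bond, and C9-O1 rises to a double bond.

Before we look at any number, here is what a forecaster made of the drawing alone. The forecaster reasoned that the lone pair on the imine nitrogen could push toward C5 as the ether oxygen departs, so that C5-O1 should be the first bond to stretch. It reasoned that this loosening would make O3 carbonyl-like and H3 more willing to leave. The forecaster judged a saturated methyl carbon to be a poor place for a hydrogen to land, and it thought that the emerging formaldehyde carbonyl would give the carbon-carbon cleavage little help. From this the forecaster expected a more demanding climb than an ordinary retro-ene collapse onto an alkene. The saddle point was expected roughly midway, after the carbon-oxygen stretch but with the hydrogen still in flight. The path would then pass over one saddle in two stages, the carbon-oxygen loosening and then the hydrogen shift coupled with carbon-carbon scission.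

Now we walk the path. Two conventions for everything that comes: energies are given in electronic energy at B3LYP-D3(BJ)/def2-SVP in the gas phase, unless something else is named, and a barrier is counted from the minimum at the reactant end of the path; and the bond orders are of Wiberg's kind, in the IAO basis.

We begin on the reactant side and look at the four bonds that are made or broken, with an eye on where H3 stands between O3 and C2: at 26% of the stretch of the path in which the bonds change the electronic energy at B3LYP-D3(BJ)/def2-SVP in the gas phase is 42.1 kcal/mol above the minimum at the reactant end of the path, with C2-H3 at 1.67 Å (bond order 0.10), O3-H3 at 0.99 Å (0.73), C5-O1 at 1.52 Å (0.84), C9-C2 at 1.98 Å (0.82). Judged by these lengths, the forecast that C5-O1 would be the first bond to stretch does not hold: C9-C2 has already stretched much further.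

Next we want the top of the hill. Where is it? In the calculation, the transition state lies at 46% of the stretch of the path in which the bonds change. As to its place among the bond changes, the blind forecast that the transition state would be central holds: judged by how far the bond changes have come, the transition state is central. The height of the climb comes out as a barrier of 66.4 kcal/mol in electronic energy above the minimum at the reactant end of the path at B3LYP-D3(BJ)/def2-SVP in the gas phase. A single-point energy on the same geometry yields a barrier of 70.2 kcal/mol in electronic energy above the minimum at the reactant end of the path at ωB97M-V/def2-TZVP//B3LYP-D3(BJ)/def2-SVP in the gas phase. Concerning the height, the blind forecast of 64.0 kcal/mol for the barrier in electronic energy above the minimum at the reactant end of the path at B3LYP-D3(BJ)/def2-SVP in the gas phase was 2.4 kcal/mol too low.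

Do the bonds go one after the other? For the ether bond and the hydroxyl bond, the blind forecast that C5-O1 would change before O3-H3 along the path stays open: the calculation does not settle it. The forecast that the path would run in two stages does not hold: along the path the bonds change in one stage.

Finally we go to the product end of the stretch and look at how methane, formaldehyde and the formyl imine stand to each other: at 100% of the stretch of the path in which the bonds change the electronic energy at B3LYP-D3(BJ)/def2-SVP in the gas phase is 30.4 kcal/mol above the minimum at the reactant end of the path, with C2-H3 at 1.09 Å (bond order 0.92), O3-H3 at 1.90 Å (0.04), C5-O1 at 2.15 Å (0.11), C9-C2 at 2.65 Å (0.03).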